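Which groups sit on or next to the reacting atoms in `C[C@@H:5]1[CH:6]=[C:3](c2cccc([N+](=O)[O-])c2)[CH2:8][N:7]=[N:9]1>>C/[CH:5]=[CH:6]/[C:3](c1cccc([N+](=O)[O-])c1)=[CH2:8].[N:7]#[N:9]`? C5 carries a methyl group and one hydrogen, and it is the one stereocentre of the reactant. C3 carries the aryl ring, whose nitro group stands meta to C3. C6 has one hydrogen, and C8 is a methylene carbon. N7 and N9 bear no substituent at all.

What ring does the reactant hold? It is a six-membered ring, and walking round it gives C5, C6, C3, C8, N7 and N9, with C5-N9 closing it. Two double bonds are drawn in it, C6-C3 between the carbons and N7-N9 between the nitrogens.

Which bonds must change to reach the products? The two nitrogens leave as `[N:7]#[N:9]`, so C5-N9 and C8-N7 break. N7-N9 rises to a triple bond. The four carbons stay joined as a chain: C5-C6 rises to a double bond, C3-C8 rises to a double bond, and C6-C3 drops to a single bond. All six ring bonds are therefore touched in this one step.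

What does the carbon fragment look like at the end? It is the diene `[CH2:8]=[C:3](/[CH:6]=[CH:5]/C)c1cccc([N+](=O)[O-])c1`. C8 has become a methylene end, the aryl ring stays on C3, and the methyl group stays on C5, now a trigonal carbon of a double bond drawn trans. The stereocentre of the reactant has gone.

What happens to the nitro group? None of its bonds changes, and its formal charges, the only ones in the drawing, are the same on both sides.

How high is the saddle point between the ring and the two products?

Each number in a solvent rests on single points at the gas-phase geometries, in electronic energy at B3LYP-D3(BJ)/def2-SVP, and is set against the gas phase; the barrier is counted from the minimum at the reactant end of the path; up to 0.5 kcal/mol counts as about the same. The calculation finds a barrier of 8.7 kcal/mol in the gas phase for this step.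

The conductor-like model raises the barrier by 1.9 kcal/mol in acetonitrile and raises it by 1.0 kcal/mol in toluene. SMD raises the barrier by 2.5 kcal/mol in acetonitrile and raises it by 1.3 kcal/mol in toluene. For acetonitrile SMD leaves the barrier 0.6 kcal/mol above the conductor-like model's, the larger of the two gaps between the models.

Charges are IAO charges. The labelled atoms as drawn are the ring atoms C5, C6, C3, C8, N7 and N9, and at them C5-N9 and C8-N7 break, C5-C6 and C3-C8 rise to double bonds, C6-C3 drops to a single bond and N7-N9 rises to a triple bond. The labelled atoms bear about as much charge, whatever its sign, at the transition state as at the reactant end of the path. In every 100 steps computed alike whose labelled atoms bear about as much charge, signs aside, at the transition state, acetonitrile in the conductor-like model lowers the barrier in 46, raises it in 18 and leaves it about the same in 36: this step belongs to the 18 with the higher barrier; in SMD acetonitrile raises this step's barrier.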